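I start with the atoms that react: `[F:4][C:3][F:5].CC[C:9]#[C:8]C(C)(C)C>>CC[C:9]1=[C:8](C(C)(C)C)[C@:3]1([F:4])[F:5]`. C3 carries two fluorine atoms and nothing else. C8 carries a tert-butyl group. C9 carries an ethyl group. C9 and C8 are joined by a triple bond in the alkyne and by a double bond in the product.

The step drawn here, read from left to right, is an addition of a singlet carbene to an alkyne (a cyclopropene forms).

So two bonds must form, C3-C9 and C3-C8, and the three carbons C3, C8 and C9 close a three-membered ring. I commit to that picture and ask how hard it is.

From the structures one would expect the fluorine lone pairs to feed the empty orbital of the carbene carbon. The forecaster reasoned that the carbene must give up this delocalization as the new bonds form, and that this would raise the barrier. The forecaster thought the tert-butyl group on C8 would get in the way of the carbene and add to the barrier. Both alkyl groups should donate density to the triple bond and partly offset that cost. For the reaction energy, the forecaster reasoned that two strong carbon-carbon bonds would form against the loss of a pi bond. A reactive carbene should make the addition clearly exothermic, though the new ring with its double bond should give some of that back.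

Now I need numbers, and I fix my terms: unless something else is named, an energy here is an electronic energy at ωB97M-V/def2-TZVP on geometries from B3LYP-D3(BJ)/def2-SVP in the gas phase, and a barrier is counted from the complex of the two partners. The calculation gives a barrier in electronic energy above the complex of the two partners at ωB97M-V/def2-TZVP//B3LYP-D3(BJ)/def2-SVP in the gas phase that comes to 9.1 kcal/mol. On the height of the climb, the blind forecast of 12.0 kcal/mol for the barrier in electronic energy above the complex of the two partners at ωB97M-V/def2-TZVP//B3LYP-D3(BJ)/def2-SVP in the gas phase came out 2.9 kcal/mol too high.

I go up the ladder of energies one rung at a time. Zero-point energy comes in, and I have a barrier in electronic energy with zero-point energy above the complex of the two partners at ωB97M-V/def2-TZVP//B3LYP-D3(BJ)/def2-SVP in the gas phase that comes to 9.1 kcal/mol. Going from electronic energy to electronic energy with zero-point energy at B3LYP-D3(BJ)/def2-SVP in the gas phase moves the barrier, counted from the complex of the two partners, by 0.0 kcal/mol, which counts as about the same. Enthalpy is next, and I write down a barrier in enthalpy above the complex of the two partners at ωB97M-V/def2-TZVP//B3LYP-D3(BJ)/def2-SVP in the gas phase that comes to 8.1 kcal/mol. Going from electronic energy to enthalpy at B3LYP-D3(BJ)/def2-SVP in the gas phase moves the barrier, counted from the complex of the two partners, by 1.0 kcal/mol, which counts as about the same.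

The next rung is the activation quantity that enters the rate at a given temperature, the thermal cost of passing from the minimum to the saddle point. Here I get a barrier in free energy (harmonic, 1 atm) above the complex of the two partners at ωB97M-V/def2-TZVP//B3LYP-D3(BJ)/def2-SVP in the gas phase that comes to 10.8 kcal/mol. Going from electronic energy to free energy (harmonic, 1 atm) at B3LYP-D3(BJ)/def2-SVP in the gas phase raises the barrier, counted from the complex of the two partners, by 1.7 kcal/mol.

Next I treat the low modes differently, and I reach a barrier in free energy (low modes after Grimme, 1 atm) above the complex of the two partners at ωB97M-V/def2-TZVP//B3LYP-D3(BJ)/def2-SVP in the gas phase that comes to 10.4 kcal/mol. Going from electronic energy to free energy (low modes after Grimme, 1 atm) at B3LYP-D3(BJ)/def2-SVP in the gas phase raises the barrier, counted from the complex of the two partners, by 1.3 kcal/mol. Then I change the standard state. With harmonic modes I note a barrier in free energy (harmonic, 1 M) above the complex of the two partners at ωB97M-V/def2-TZVP//B3LYP-D3(BJ)/def2-SVP in the gas phase that comes to 10.8 kcal/mol. With the Grimme treatment I note a barrier in free energy (low modes after Grimme, 1 M) above the complex of the two partners at ωB97M-V/def2-TZVP//B3LYP-D3(BJ)/def2-SVP in the gas phase that comes to 10.4 kcal/mol. Going from electronic energy to free energy (harmonic, 1 M) at B3LYP-D3(BJ)/def2-SVP in the gas phase raises the barrier, counted from the complex of the two partners, by 1.7 kcal/mol. Going from electronic energy to free energy (low modes after Grimme, 1 M) at B3LYP-D3(BJ)/def2-SVP in the gas phase raises the barrier, counted from the complex of the two partners, by 1.3 kcal/mol.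

Now I keep the geometries and change the method. On the geometries optimised at B3LYP-D3(BJ)/def2-SVP, the saddle point's and those of the minima on both sides, the barrier in electronic energy above the complex of the two partners in the gas phase comes to 5.5 kcal/mol at B3LYP-D3(BJ)/def2-SVP, 3.9 kcal/mol at PBE0-D3(BJ)/def2-SVP, 3.8 kcal/mol at PBE0-D3(BJ)/def2-TZVP, 8.5 kcal/mol at ωB97X-D/def2-SVP and 9.1 kcal/mol at ωB97M-V/def2-TZVP. I take the shifts one at a time. Going from B3LYP-D3(BJ)/def2-SVP to PBE0-D3(BJ)/def2-SVP//B3LYP-D3(BJ)/def2-SVP, in electronic energy in the gas phase, lowers the barrier, counted from the complex of the two partners, by 1.6 kcal/mol. Going from B3LYP-D3(BJ)/def2-SVP to PBE0-D3(BJ)/def2-TZVP//B3LYP-D3(BJ)/def2-SVP, in electronic energy in the gas phase, lowers the barrier, counted from the complex of the two partners, by 1.7 kcal/mol. Going from B3LYP-D3(BJ)/def2-SVP to ωB97X-D/def2-SVP//B3LYP-D3(BJ)/def2-SVP, in electronic energy in the gas phase, raises the barrier, counted from the complex of the two partners, by 3.0 kcal/mol.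

That leaves the place where the step leads. The step has a reaction energy in electronic energy between the minima at the two ends of the path at ωB97M-V/def2-TZVP//B3LYP-D3(BJ)/def2-SVP in the gas phase that comes to -48.6 kcal/mol. It also has a reaction energy in electronic energy between the minima at the two ends of the path at B3LYP-D3(BJ)/def2-SVP in the gas phase that comes to -52.1 kcal/mol. The blind forecast of -42.0 kcal/mol for the reaction energy in electronic energy between the minima at the two ends of the path at ωB97M-V/def2-TZVP//B3LYP-D3(BJ)/def2-SVP in the gas phase came out 6.6 kcal/mol too high.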